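`[Cl:7][C:1][Cl:2].CC(C)(c1cccc(C#N)c1)[C:5]#[CH:8]>>CC(C)(c1cccc(C#N)c1)[C:5]1=[CH:8][C:1]1([Cl:7])[Cl:2]`

`[Cl:7][C:1][Cl:2].CC(C)(C(F)(F)F)[C:5]#[CH:8]>>CC(C)(C(F)(F)F)[C:5]1=[CH:8][C:1]1([Cl:7])[Cl:2]`

One class holds both reactions shown: taken from left to right as drawn, either one is an addition of a singlet carbene to an alkyne (a cyclopropene forms).

Both reactions use the same carbene on the left-hand side: C1 carrying two chlorines, Cl7 and Cl2, and bonded to nothing else. Its partner in both is a terminal alkyne, with C8 at the open end, bearing its hydrogen, and C5 as the inner alkyne carbon. C5 is bonded to a carbon that carries two methyl groups. In the 3-cyanophenyl member the fourth bond of that carbon goes to a benzene ring with a cyano group meta to the point of attachment; in the trifluoromethyl member it goes to a trifluoromethyl group. Those two groups are the one change between the members.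

On the right-hand side of each reaction stands a single molecule. It has two bonds that the left-hand side lacks, C1-C8 and C1-C5, and they close a three-membered ring of C1, C5 and C8. No bond between these atoms is gone, though C8-C5, a triple bond on the left, is drawn as a double bond on the right. The changed group is bonded to none of C1, C5 or C8. On each side it stands two bonds away from C5, with the carbon bearing the two methyl groups between them.

Lower means more negative or less positive, and a lower member is named only where the two differ by more than 1.0 kcal/mol; either member's reaction energy is a difference between the separate, relaxed molecules of the two sides: right-hand side less left-hand side; the structures of reactants and products were optimised once, at B3LYP-D3(BJ)/def2-SVP, and their harmonic frequencies come from that level too; the reaction energies compared come from the single level B3LYP-D3(BJ)/def2-SVP, for the gas phase; free energy is meant at 298.15 K, with each molecule as an ideal gas at 1 atm; both reactions join two molecules into one; the entropy lost with the free motion of two molecules enters only the free energy, with a plus sign.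

The reaction energies in electronic energy are -74.0 kcal/mol (the 3-cyanophenyl member) and -74.4 kcal/mol (the trifluoromethyl member); the two differ by 0.4 kcal/mol: too close to call.

In free energy the reaction energy of the 3-cyanophenyl member is -57.9 kcal/mol and that of the trifluoromethyl member -59.0 kcal/mol; the difference comes to 1.1 kcal/mol, and the lower value belongs to the trifluoromethyl member.

Run the trifluoromethyl member's reaction forwards and the 3-cyanophenyl member's backwards, on paper: the energy of that exchange is the trifluoromethyl member's reaction energy less the 3-cyanophenyl member's.

From electronic energy to free energy, +16.1 kcal/mol is the shift of the 3-cyanophenyl member's reaction energy and +15.4 kcal/mol that of the trifluoromethyl member's: the difference goes from -0.4 kcal/mol to -1.1 kcal/mol, a change of 0.7 kcal/mol.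

Within the class (177 counted pairs from 135 reactions), the median sizes are 15.8 kcal/mol for the shift of a reaction energy and 0.5 kcal/mol for the change of a difference; in eight pairs out of ten the change stays at 1.0 kcal/mol or less; 79 pairs can be ranked in electronic energy, and in free energy the ranking is unchanged in 53, reversed in none and lost, as too close, in 26; this pair was itself counted.

For a pair of the class that was not counted, estimate the difference in free energy by the one in electronic energy; eight times out of ten the two lie within 1.0 kcal/mol; of the 79 ranked pairs the ranking survives in 53; single reaction energies are shifted at least twice as much, 15.8 kcal/mol against 0.5 kcal/mol in the median; agreement between the two settings is counted; the accuracy of the harmonic treatment is a separate matter.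

For this pair the rule is off by 0.7 kcal/mol, a miss within the 1.0 kcal/mol that covers eight pairs in ten; no ranking can be given in electronic energy; in free energy the trifluoromethyl member is the lower.

How often such an estimate holds was counted on some computed cases of the class; for further cases it may hold less often.

On the same geometries the more reliable ωB97M-V/def2-TZVP gives electronic reaction energies of -67.8 kcal/mol for the 3-cyanophenyl member and -68.4 kcal/mol for the trifluoromethyl member.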